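As drawn, `O=C1CC[N+:3](=[CH2:7])[N-:1]1.CCOC(=O)[C:2]#[CH:8]>>CCOC(=O)[C:2]1=[CH:8][CH2:7][N:3]2CCC(=O)[N:1]21` places a ring carbonyl group directly on the reacting nitrogen N1 and an ethyl ester group directly on the reacting alkyne carbon C2. The step drawn here, read from left to right, is a 1,3-dipolar cycloaddition of an azomethine imine to an alkyne. The left-hand molecule is a five-membered ring made of N1, N3, two methylene carbons and the carbonyl carbon. N1 carries the formal negative charge and is bonded to N3 and to the carbonyl carbon. N3 carries the formal positive charge and bears C7, a methylene end outside the ring, through a double bond. In the other molecule, C2 and C8 share a triple bond, and C8 is the terminal carbon, with one hydrogen. Two bonds form: C7-C8 joins the methylene end to the terminal carbon, and N1-C2 joins the negatively charged nitrogen to the carbon bearing the ester group. C7-N3 drops to a single bond, and C8-C2 is drawn as a double bond in the product, where neither nitrogen carries a formal charge. C2, C8, C7, N3 and N1 make up a new five-membered ring, which shares the bond between the two nitrogens with the original ring. The zero of every barrier is the separated molecules; barriers are told in electronic energy, at B3LYP-D3(BJ)/def2-SVP; every structure stays as optimised in the gas phase; a solvent model changes the energy alone. This step's barrier is 3.1 kcal/mol in a conductor-like polarizable continuum model of acetonitrile and 2.2 kcal/mol in the SMD (solvation model based on density) continuum model of acetonitrile: a change of -0.9 kcal/mol. With 207 steps of this class counted, the shifts centre on a median of -0.7 kcal/mol, with eight of ten inside -1.3 kcal/mol to -0.3 kcal/mol; this step is one of the counted; it lies within that span. Where a further step of this class comes in, the class's rule gives that step's barrier in the SMD model of acetonitrile as the one in the conductor-like model of acetonitrile less 0.7 kcal/mol, in most cases within 0.6 kcal/mol, the span's greatest distance from the median; that margin is on the change of model alone; at 0.6 kcal/mol the margin is over half of the median's 0.7 kcal/mol: the rule says which way the barrier shifts rather than how far. Taking this step as the case, 3.1 kcal/mol less 0.7 kcal/mol is 2.4 kcal/mol; computed in the SMD model of acetonitrile, the barrier is 2.2 kcal/mol, so that 0.2 kcal/mol lies between the two, inside the margin; the barrier in the conductor-like model of acetonitrile, left as it is, lies 0.9 kcal/mol from the value computed in the SMD model of acetonitrile.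

How often such an estimate holds was counted on some computed cases of the class; for further cases it may hold less often.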